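Start with the groups, as the drawing gives them: `N#CC[N:4]=[N+:8]=[N-:7].CS[C:9]#[CH:2]>>CS[c:9]1[n:7][n:8][n:4](CC#N)[cH:2]1`. The step drawn here, read from left to right, is a 1,3-dipolar cycloaddition of an azide to an alkyne.

What sits at the reacting atoms of the azide `N#CC[N:4]=[N+:8]=[N-:7]`? Its chain of three nitrogens runs N4, N8, N7. N4 is the inner end: it carries a methylene group, and that methylene carries a cyano group. N8, in the middle, has a formal positive charge. N7, at the outer end, has a formal negative charge and bears no substituent. And the alkyne `[CH:2]#[C:9]SC`? Its triple bond joins C9 and C2. C9 carries a sulfur atom, and that sulfur carries a methyl group; C2 carries a hydrogen and nothing else.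

Which bonds have to change? Two bonds form between the two molecules. N4-C2 joins the substituted end of the azide chain to the hydrogen-bearing carbon of the alkyne, and N7-C9 joins the outer nitrogen to the sulfur-bearing carbon. What is new in the product `CS[c:9]1[cH:2][n:4](CC#N)[n:8][n:7]1`? It has a five-membered ring of three nitrogens and two carbons, closed by those two new bonds. N4-N8 and N8-N7, drawn double in the azide, and C2-C9, drawn triple in the alkyne, are now ring bonds. The methylene with its cyano group stands on the ring atom N4, the sulfur with its methyl group on C9, and the hydrogen on C2.

Barriers from the separated molecules, in electronic energy, in the gas phase, on geometries optimised at B3LYP-D3(BJ)/def2-SVP. This step's barrier reads 12.4 kcal/mol at B3LYP-D3(BJ)/def2-SVP and 15.8 kcal/mol at B3LYP-D3(BJ)/def2-TZVP, a move by +3.4 kcal/mol. In its class, 131 steps computed alike, the same change comes to +3.6 kcal/mol in the median and to between +3.0 kcal/mol and +4.9 kcal/mol in eight of ten: this step lies inside that span. What to allow for on a next step of this class computed alike: 1.3 kcal/mol around the barrier at B3LYP-D3(BJ)/def2-SVP with the class's median added, as in eight of ten or more of these steps. On this step itself 12.4 kcal/mol with the median added gives 16.0 kcal/mol, 0.2 kcal/mol from the 15.8 kcal/mol at B3LYP-D3(BJ)/def2-TZVP: within that allowance; with nothing added the two barriers lie 3.4 kcal/mol apart; this step is itself among the 131 steps counted.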